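`COC(=O)[C:9](S(C)(=O)=O)=[N+:4]=[N-:2].CC(=O)[C:1]#[CH:6]`

The ring of atoms in which the bonds change runs through C9, N4, N2, C6 and C1: C9, N4 and N2 on the side of the diazo compound, C1 and C6 on the side of the alkyne. The reaction as drawn is `COC(=O)[C:9](S(C)(=O)=O)=[N+:4]=[N-:2].CC(=O)[C:1]#[CH:6]>>COC(=O)[C@:9]1(S(C)(=O)=O)[N:4]=[N:2][CH:6]=[C:1]1C(C)=O`. The step drawn here, read from left to right, is a 1,3-dipolar cycloaddition of a diazo compound to an alkyne.

In the diazo compound, C9 carries the methyl ester group and the methylsulfonyl group. It is double-bonded to N4, which bears a formal positive charge, and N4 is double-bonded to the terminal N2, which bears a formal negative charge. In the alkyne, C1 carries the acetyl group and C6 is the terminal carbon with its one hydrogen.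

Reading across the arrow, two bonds form, C9-C1 and N2-C6, and they join the two molecules into a single ring. C9-N4 drops to a single bond. C1-C6 is a triple bond on the left and a double bond on the right. N4-N2 is drawn double on both sides, and the drawing leaves its course open. In the product, C9 holds four single bonds, to the ester carbon, the sulfur, N4 and C1, and it is drawn as a stereocentre.

The structures settle which bonds are involved. They leave open how high the path climbs, where on it the transition state stands, and how the two new bonds share the change. For the energies that come next, barriers are counted from the complex of the two partners; unless something else is named they are given in electronic energy, in the gas phase, at B3LYP-D3(BJ)/def2-SVP. For the bonds, charges are IAO charges and bond orders are Wiberg bond orders in the IAO basis.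

The atoms to watch along the path are C9 and C1, and N2 and C6. 26% into the stretch of the path in which the bonds change, the electronic energy at B3LYP-D3(BJ)/def2-SVP in the gas phase stands at 21.1 kcal/mol above the complex of the two partners; C9-C1 is 2.33 Å long (bond order 0.20), N2-C6 is 2.24 Å long (0.23).

Where does the transition state lie? The transition state lies at 34% of the stretch of the path in which the bonds change. Judged by how far the bond changes have come, the transition state is early.

How high does it stand? The calculation gives a barrier in electronic energy above the complex of the two partners at B3LYP-D3(BJ)/def2-SVP in the gas phase that comes to 22.1 kcal/mol. Beside it stands a barrier in electronic energy above the complex of the two partners at ωB97M-V/def2-TZVP//B3LYP-D3(BJ)/def2-SVP in the gas phase that comes to 25.3 kcal/mol.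

Do C9-C1 and N2-C6 change together or one after the other? Along the path C9-C1 and N2-C6 change together. Along the path the bonds change in one stage.

And how do N2-C6 and C9-C1 stand against each other at the transition state? At the transition state, N2-C6 and C9-C1 are about equally far along.

At what point of the stretch is each new bond half changed? C9-C1 is half changed at 50% of the stretch of the path in which the bonds change, and N2-C6 is half changed at 50% of that stretch.

C9-C1 and N2-C6 are again the bonds to look at. 76% into the stretch of the path in which the bonds change, the electronic energy at B3LYP-D3(BJ)/def2-SVP in the gas phase stands at 8.8 kcal/mol below the complex of the two partners; C9-C1 is 1.75 Å long (bond order 0.84), N2-C6 is 1.71 Å long (0.87). At 76% of that stretch the path is not yet at its end: the energy there lies 29.9 kcal/mol above the minimum at the product end of the path. The step comes with a reaction energy in electronic energy between the minima at the two ends of the path at B3LYP-D3(BJ)/def2-SVP in the gas phase that comes to -38.7 kcal/mol.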